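`C/[N+:9]([CH2-:7])=[CH:5]/[C:3](C)=O.CO[CH:8]=[CH2:4]`

You ask: when only the group on C8 of the alkene changes, which other quantity changes along with the barrier?

Let us start with what the drawing tells us, taking the methoxy member as our model: `C/[N+:9]([CH2-:7])=[CH:5]/[C:3](C)=O.CO[CH:8]=[CH2:4]>>CO[C@H:8]1[C@@H:5]([C:3](C)=O)[N:9](C)[CH2:7][CH2:4]1`. The dipole, `C/[N+:9]([CH2-:7])=[CH:5]/[C:3](C)=O`, is the same in all four members. Its C7 is a methylene end with a formal negative charge, its N9 carries a formal positive charge and a methyl group, and its C5 carries a carbonyl group through C3. The alkene has two reacting carbons: C4 is a methylene end with hydrogens alone, and C8 holds the group that varies.

Two bonds form, C5-C8 and C7-C4, and C8-C4 and C5-N9 each drop to a single bond. The product as drawn holds a ring of five atoms. In that ring C8 is bonded to C5, and the varied group stands right beside the carbon with the carbonyl group.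

Now the alkenes themselves. The methoxy member has `[CH2:4]=[CH:8]OC`, the trifluoromethyl member `[CH2:4]=[CH:8]C(F)(F)F`, the methylseleno member `[CH2:4]=[CH:8][Se]C` and the cyanomethyl member `[CH2:4]=[CH:8]CC#N`. As drawn they fall into two pairs. In the methoxy and methylseleno members the group is joined to C8 through oxygen or selenium, and that atom carries a methyl group. In the trifluoromethyl and cyanomethyl members C8 is joined to a carbon: one with three fluorines on it, or a methylene carbon that carries a cyano group. What differs sits on one reacting atom, C8, while C4, C5 and C7 bear the same groups in all four.

Three things are open, then. How high is each barrier? Does the reaction energy move with it? Do the distances and charges at the transition state move with it?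

For the energies that come now, the level is ωB97M-V/def2-TZVP//B3LYP-D3(BJ)/def2-SVP in the gas phase, the energies are given in electronic energy and a barrier is counted from the separated molecules, unless something else is named. Each member's transition state is the exo one; the endo paths are not compared here. Set the methoxy member beside the trifluoromethyl member: the barrier in electronic energy above the separated molecules at ωB97M-V/def2-TZVP//B3LYP-D3(BJ)/def2-SVP in the gas phase for the methoxy member, 7.2 kcal/mol, is higher than that for the trifluoromethyl member, 3.7 kcal/mol. The remaining two make a second pair: the barrier in electronic energy above the separated molecules at ωB97M-V/def2-TZVP//B3LYP-D3(BJ)/def2-SVP in the gas phase for the methylseleno member, 5.4 kcal/mol, and that for the cyanomethyl member, 4.6 kcal/mol, are about the same. The whole set covers a range of 3.5 kcal/mol between the lowest and the highest value of the barrier in electronic energy above the separated molecules at ωB97M-V/def2-TZVP//B3LYP-D3(BJ)/def2-SVP in the gas phase in the series.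

Now the reaction energies, one at a time. The ring closure comes with a reaction energy of -53.4 kcal/mol in electronic energy between the separate, relaxed molecules of the two sides at ωB97M-V/def2-TZVP//B3LYP-D3(BJ)/def2-SVP in the gas phase for the methoxy member. Next stands a reaction energy of -57.8 kcal/mol in electronic energy between the separate, relaxed molecules of the two sides at ωB97M-V/def2-TZVP//B3LYP-D3(BJ)/def2-SVP in the gas phase for the trifluoromethyl member. Beside it the calculation places a reaction energy of -56.4 kcal/mol in electronic energy between the separate, relaxed molecules of the two sides at ωB97M-V/def2-TZVP//B3LYP-D3(BJ)/def2-SVP in the gas phase for the methylseleno member. The fourth value is a reaction energy of -57.2 kcal/mol in electronic energy between the separate, relaxed molecules of the two sides at ωB97M-V/def2-TZVP//B3LYP-D3(BJ)/def2-SVP in the gas phase for the cyanomethyl member. Does the reaction energy go along with the barrier here?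

Among the four members, in every pair that differs in both, the lower barrier in electronic energy above the separated molecules at ωB97M-V/def2-TZVP//B3LYP-D3(BJ)/def2-SVP in the gas phase goes with the lower reaction energy between the separate, relaxed molecules of the two sides.

Now the geometry at the transition state, one new bond at a time. Take the bond that reaches the carbon with the varied group: in rising order of the length of C5-C8 at the transition state: the trifluoromethyl member, 2.57 Å; the cyanomethyl member, 2.69 Å; the methoxy member, 2.75 Å; the methylseleno member, 2.86 Å. Does the C5-C8 distance go along with the barrier?

Among the four members, in three of the four pairs that differ in both, the lower barrier in electronic energy above the separated molecules at ωB97M-V/def2-TZVP//B3LYP-D3(BJ)/def2-SVP in the gas phase goes with the shorter C5-C8 distance at the transition state, in the other one with the longer.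

The other new bond is C7-C4. The calculation has a C7-C4 distance of 2.05 Å at the transition state of the methoxy member and a C7-C4 distance of 2.24 Å at the transition state of the trifluoromethyl member. Beside them stand a C7-C4 distance of 2.08 Å at the transition state of the methylseleno member and a C7-C4 distance of 2.13 Å at the transition state of the cyanomethyl member. Does the C7-C4 distance go along with the barrier?

Among the four members, in every pair that differs in both, the lower barrier in electronic energy above the separated molecules at ωB97M-V/def2-TZVP//B3LYP-D3(BJ)/def2-SVP in the gas phase goes with the longer C7-C4 distance at the transition state; in one further pair the barrier differs though that distance does not.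

Two further subjects remain, the progress of the new bonds and the charges on the reacting atoms. Here charges are IAO charges and bond orders are Wiberg bond orders in the IAO basis, at B3LYP-D3(BJ)/def2-SVP. Which of the two new bonds has come further? At the transition state of the methoxy member, C7-C4 is further along than C5-C8, and at the transition state of the cyanomethyl member, C7-C4 is further along than C5-C8. In the selenium compound, C7-C4 is further along than C5-C8 at the transition state of the methylseleno member. And how far along the path does the transition state stand as a whole? The transition state is early in all four members.

Last come the charges, atom by atom, with the members side by side. On the alkene, at the carbon that holds the group, we have this: in rising order of the charge on C8 at the transition state: the methylseleno member, -0.30 e; the trifluoromethyl member, -0.23 e; the cyanomethyl member, -0.14 e; the methoxy member, 0.07 e. At its methylene end, in rising order of the charge on C4 at the transition state: the methoxy member, -0.36 e; the methylseleno member, -0.30 e, and the cyanomethyl member, -0.29 e, and the trifluoromethyl member, -0.29 e, about the same. On the dipole, at the carbon with the carbonyl group, in rising order of the charge on C5 at the transition state: the methoxy member, -0.23 e, and the methylseleno member, -0.22 e, about the same; the cyanomethyl member, -0.19 e, and the trifluoromethyl member, -0.18 e, about the same. At the other end of the dipole the calculation finds C7 with a charge of -0.17 e at the transition state of the methoxy member and C7 with a charge of -0.18 e at the transition state of the cyanomethyl member. The optimised structures also have C7 with a charge of -0.18 e at the transition state of the methylseleno member and C7 with a charge of -0.20 e at the transition state of the trifluoromethyl member.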